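How high is the barrier when a ruthenium hydride hands its hydrogens to an aldehyde? The answer begins with the drawing of the step: `C[C@@H](c1ccccc1)n1cncc1[CH:2]=[O:6].[RuH:1]1<-2<-3<-4<-5<-6(<-[cH]7[c]6([cH]5[c]2([cH]3[c]47C)C)C)<-[NH:4](C)CC[O]1>>C[C@@H](c1ccccc1)n1cncc1[CH2:2][OH:6].[Ru:1]1<-2<-3<-4<-5<-6([O]CC[N:4]1C)<-[c]1([cH]6[c]5([cH]4[c]2([cH]31)C)C)C`. What happens here is the reduction of a carbonyl group by a ruthenium hydride and the amine bound beside it. Arrows mark atoms through which ligands lend electrons to the metal, and neighbouring carbons with arrows are held side-on as one unit. The geometries and energies were computed with a neural network potential, OrbMol v2. In the starting complex Ru1 bears mesitylene and an amino alkoxide. This is one step of the cycle, from a complex treated as formed. The hydride H1 is bonded to Ru1, and the proton H4 to N4, which also carries a methyl group. On the other partner, the aldehyde carbon C2 sits on an imidazole ring, and the ring nitrogen beside that carbon carries a phenylethyl group. As the drawing has it, C2-H1 and O6-H4 form while Ru1-H1 and N4-H4 break. The two molecules lie together as one complex at the start and at the end. In the arrangement computed, the aromatic ring on C2 points away from the ring ligand of Ru1.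

The forecaster had the structures, the type of step, the method and a remark on the start, and no number. The forecaster reasoned that the mesitylene ring, through its methyl groups, and the anionic alkoxide arm made the hydride on Ru1 electron-rich, while the lone pair lent by nitrogen to the metal made the N4-H4 proton acidic. It expected both hydrogens to move in one concerted, uneven step, with H1 reaching C2 first and H4 shifting late to O6 along a hydrogen bond already present in the reactant form. It judged the barrier small, as the pre-organised complex needed little reorganisation, although the electron-rich imidazole ring made C2 less electrophilic and some conjugation was lost on pyramidalising. It also reasoned that the side group avoided the mesitylene methyls, which kept the steric cost small. For the energy change, the forecaster expected a modestly uphill step, as lost conjugation and a strained, electron-poor metal centre outweighed the support that nitrogen and the alkoxide gave the amido complex and the hydrogen bond that the alcohol could keep. From that uphill step it inferred a moderately late saddle point, with C2-H1 still well stretched and Ru1-H1 only somewhat extended from its resting value.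

OrbMol v2 imitates ωB97M-V/def2-TZVPD, and a small network trained at that level on like steps corrected the electronic energies. Zero-point energy is left out of the electronic energies, and a hydrogen moves in this step. The scale is gas-phase electronic energy, from the starting form. The step takes a climb of 12.8 kcal/mol to the saddle point. The start is one located arrangement of the partners, in one conformer, which need not be the lowest. Counted from the start, the final form is 1.4 kcal/mol lower, which leaves 14.2 kcal/mol for the reverse step. For the barrier the guess was 8.0 kcal/mol, 4.8 kcal/mol too low. For the end minus the start the forecast was 4.0 kcal/mol, 5.4 kcal/mol too high.

Attention then passes to the geometry of the hydrogen transfer. At the saddle point C2-H1 stands at 1.20 Å, and Ru1-H1 is 1.97 Å at the saddle point. The guess of 1.52 Å for C2-H1 at the saddle point ended up 0.32 Å too long. On Ru1-H1 in the transition structure the forecaster said 1.75 Å, which is 0.22 Å too short. On the side of the proton, N4-H4 is 1.14 Å at the saddle, and O6-H4 comes to 1.39 Å at the transition state. The angle Ru1-H1-C2 is 146° at the saddle, and at the saddle point the angle N4-H4-O6 comes to 167°. The carbonyl group and the amine on the metal complete the picture. O6-C2 is 1.33 Å at the transition state, and at the transition state Ru1-N4 reads 2.11 Å. The hydride still bridges metal and carbon at the transition state, nearer to carbon, while the proton is on the move. No bond lengths are given for the start and the end, as too few were checked. A stop on the way, at an ion pair in which only the hydride has moved, is not ruled out by this method, and it would mean a second saddle point.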